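Let us put the reaction on the board and read it slowly: `COC[N:5]=[N+:7]=[N-:9].C[C:8](CO)=[CH2:2]>>COC[N:5]1[N:7]=[N:9][C@@:8](C)(CO)[CH2:2]1`.

We start on the left, with the three nitrogens in a row. N5 carries a methoxymethyl group, and the ether oxygen of that group stands one carbon away from N5. Its neighbour N7 carries the formal positive charge. N9, at the outer end of the chain, carries the formal negative charge and has no substituent at all. Now the other molecule. C2 is a methylene end with two hydrogens and nothing else. C8 carries a methyl group and a hydroxymethyl group, and the hydroxyl oxygen stands one carbon away from C8. So one alkene carbon has no substituent other than hydrogen, and the other has two.

Now we match the ends against the right-hand side. There N5 is bonded to C2 and N9 is bonded to C8, so the methoxymethyl group ends up on a ring nitrogen beside the methylene carbon. C8 is drawn as a stereocentre, with its methyl and hydroxymethyl groups still in place. The product as drawn carries a ring of five atoms and no formal charges. N5-C2 and N9-C8 are the two new bonds. C2-C8 drops to a single bond. N5-N7 drops to a single bond too. N7-N9 is drawn double on both sides.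

As drawn, from left to right, this step is a 1,3-dipolar cycloaddition of an azide to an alkene.

We can now walk the path from the reactant end. Here the level is B3LYP-D3(BJ)/def2-SVP in the gas phase, energies are told in electronic energy and a barrier is measured from the complex of the two partners, save where something else is named. The bond orders are of Wiberg's kind, in the IAO basis.

Our eyes go to N5 and C2, and to N9 and C8: once 3% of the stretch of the path in which the bonds change lies behind, the electronic energy at B3LYP-D3(BJ)/def2-SVP in the gas phase has come to 10.7 kcal/mol above the complex of the two partners; N5-C2 measures 2.52 Å (bond order 0.06), N9-C8 measures 2.65 Å (0.05).

Where does the transition state lie? The transition state lies at 43% of the stretch of the path in which the bonds change.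

How high does that saddle point stand? The climb comes out as a barrier of 19.3 kcal/mol above the complex of the two partners, in electronic energy at B3LYP-D3(BJ)/def2-SVP in the gas phase. Beside it stands a barrier of 24.7 kcal/mol above the complex of the two partners, in electronic energy at ωB97M-V/def2-TZVP//B3LYP-D3(BJ)/def2-SVP in the gas phase.

How far have the two forming bonds come at that saddle point? Early or late is judged here by the bond orders: on average the two forming bonds have come 34% of their way at the transition state (early under 40%, late over 60%), which makes it early; the place on the way, in per cent of the stretch, is a second measure.

The path has a single stage.

Back to N5-C2 and N9-C8 on the board: once 50% of the stretch of the path in which the bonds change lies behind, the electronic energy at B3LYP-D3(BJ)/def2-SVP in the gas phase has come to 18.9 kcal/mol above the complex of the two partners; N5-C2 measures 2.09 Å (bond order 0.40), N9-C8 measures 2.11 Å (0.41).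

From the point at 50% of that stretch the energy has 41.7 kcal/mol yet to fall to the minimum at the product end of the path.

The calculation gives a reaction energy of -22.8 kcal/mol between the minima at the two ends of the path, in electronic energy at B3LYP-D3(BJ)/def2-SVP in the gas phase.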